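`O=[N+]([O-])c1cc[c:5]([S@@+:1]([CH2-:4])[CH2:9][CH3:6])cc1`

Take the bonds that have to be made and broken, H6-C4 as the new one, H6-C6 and C9-S1 as the ones to go, and you have the whole change in the reaction as drawn: `O=[N+]([O-])c1cc[c:5]([S@@+:1]([CH2-:4])[CH2:9][CH3:6])cc1>>O=[N+]([O-])c1cc[c:5]([S:1][CH3:4])cc1.[CH2:9]=[CH2:6]`. As drawn, from left to right, this step is an alpha',beta elimination of a free sulfonium ylide over five centres, the ylide carbon taking the beta hydrogen, giving an alkene and a sulfide.

What do you start from? One molecule, `[CH2-:4][S@@+:1]([CH2:9][CH3:6])[c:5]1ccc([N+](=O)[O-])cc1`, the ylide. C4 is a methylene carbon with a formal negative charge, bonded to S1, which bears the formal positive charge and is drawn as a stereocentre. S1 also holds an ethyl group through C9, and the terminal carbon of that group, C6, is the methyl carbon that carries H6. And the aryl ring? It is bonded to S1 through C5, and a nitro group stands para to C5.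

What do you end with? Two molecules. One is the sulfide `[CH3:4][S:1][c:5]1ccc([N+](=O)[O-])cc1`, in which C4 has become a methyl carbon with the former H6 as its third hydrogen. The other is ethene, `[CH2:9]=[CH2:6]`, made of C9 and C6, and there C6-C9 rises to a double bond. Where are the formal charges of the ylide now? On the product side, S1 and C4 are both drawn neutral.

The class is one in which one molecule becomes two; a reaction energy here is the product side's energy less the reactant side's, taken between the separate, relaxed molecules of the two sides; everything here is at B3LYP-D3(BJ)/def2-SVP in the gas phase, the geometries and harmonic frequencies too; free energies are for ideal gases at 298.15 K, each species at 1 atm. This step's reaction energy is -31.4 kcal/mol in electronic energy and -43.4 kcal/mol in free energy: a correction of -12.0 kcal/mol. -11.0 kcal/mol is the entropy term by itself: splitting one molecule into two trades vibration for translation and rotation; the rest of the correction, -1.0 kcal/mol, is zero-point energy and thermal enthalpy. Whatever the class, over 8,144 computed steps in which one molecule becomes two, the largest with 24 non-hydrogen atoms, the median correction is -15.1 kcal/mol, four in five from -17.1 kcal/mol to -13.3 kcal/mol; without a class to go by, the estimate is the electronic reaction energy less 15.1 kcal/mol, give or take 2.0 kcal/mol. The margin is too narrow for some kinds of splitting, though, which take off about 18 kcal/mol. For the 50 steps counted in this class alone the correction has a median of -12.9 kcal/mol and spans -13.6 kcal/mol to -11.8 kcal/mol in four cases of five; this step's own correction lies inside that range. For a further step of the class: take 12.9 kcal/mol off its electronic reaction energy to obtain the one in free energy; margin 1.1 kcal/mol (how far that range reaches from its median); neither margin says how accurate a reaction energy is at this level: each measures the spread of the correction. The coarser rule, worked on this step, gives -46.5 kcal/mol where the calculation has -43.4 kcal/mol: 3.1 kcal/mol apart, outside the coarser rule's margin of 2.0 kcal/mol. The class's rule on this step: -31.4 kcal/mol less 12.9 kcal/mol gives -44.3 kcal/mol, 0.9 kcal/mol from the computed -43.4 kcal/mol, inside the class's margin of 1.1 kcal/mol; here the class's rule comes nearer.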